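`CS[C:1](=[S:6])[O:8][CH2:5][CH2:3]CC#N>>CS[C:1]([SH:6])=[O:8].N#CC[CH:3]=[CH2:5]`

`COc1ccccc1[CH2:3][CH2:5][O:8][C:1](SC)=[S:6]>>COc1ccccc1[CH:3]=[CH2:5].CS[C:1](=[O:8])[SH:6]`

One class holds both reactions shown: taken from left to right as drawn, either one is a Chugaev elimination.

The single change between the two structures is the group on C3: the cyanomethyl member has a cyanomethyl group there, and the 2-methoxyphenyl member has a 2-methoxyphenyl group. On the left-hand side of each reaction stands one molecule. Its C1 bears a methylthio group, is double-bonded to S6 and single-bonded to O8; O8 is bonded to the methylene carbon C5, and C5 to C3, which bears H3. On the right-hand side of each reaction stand two molecules: an alkene whose double bond joins C3 and C5, and a small sulfur compound, identical in both members, in which S6 bears the former H3. For both reactions, H3-S6 is the one new bond, while H3-C3 and C5-O8 are gone. C3-C5 rises to a double bond, O8-C1 rises to a double bond, and C1-S6 drops to a single bond. The varied group sits directly on C3, an atom whose bonds change, on both sides of the reaction. In the cyanomethyl member, its methylene carbon is bonded to C3, and the cyano group stands one atom further off. In the 2-methoxyphenyl member, a ring carbon is bonded to C3, and the methoxy group stands on the neighbouring ring carbon.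

What is compared throughout is the electronic reaction energy at B3LYP-D3(BJ)/def2-SVP; which member has the lower, that is the more negative, reaction energy is said only for differences above 1.0 kcal/mol; both reaction energies are defined alike: the difference between the separate, relaxed molecules of the two sides, with the left-hand side subtracted; the four numbers rest on the structures optimised in the gas phase.

In the gas phase the cyanomethyl member shows a reaction energy of 16.0 kcal/mol, the 2-methoxyphenyl member one of 15.2 kcal/mol, 0.8 kcal/mol from each other: no lower member is named.

The cyanomethyl member's reaction energy in a conductor-like polarizable continuum model of toluene amounts to 15.6 kcal/mol, the 2-methoxyphenyl member's to 14.5 kcal/mol; the difference comes to 1.1 kcal/mol, and the lower value belongs to the 2-methoxyphenyl member.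

Run the 2-methoxyphenyl member's reaction forwards and the cyanomethyl member's backwards, on paper: the energy of that exchange is the 2-methoxyphenyl member's reaction energy less the cyanomethyl member's.

The step from the gas phase to the conductor-like model of toluene changes the reaction energy of the cyanomethyl member by -0.4 kcal/mol and that of the 2-methoxyphenyl member by -0.7 kcal/mol; the difference between the two changes by 0.3 kcal/mol, from -0.8 kcal/mol to -1.1 kcal/mol.

The count for this class covers 75 pairs built from 92 reactions: a reaction energy shifts by 0.6 kcal/mol in the median, a difference by 0.2 kcal/mol (sizes only); eight in ten differences change by 0.5 kcal/mol at most; 61 pairs can be ranked in the gas phase, and in the conductor-like model of toluene the ranking is unchanged in 60, reversed in none and lost, as too close, in 1; this pair was itself counted.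

In the case of one more pair from this class, the difference in the conductor-like model of toluene can be put equal to the one in the gas phase, a rule that is off by 0.5 kcal/mol or less eight times out of ten; of the 61 ranked pairs the ranking survives in 60; one reaction energy alone shifts by 0.6 kcal/mol in the median, at least double the 0.2 kcal/mol of a difference; the 0.5 kcal/mol reflects how the differences scatter, not how accurate the continuum model is.

This pair: a change of 0.3 kcal/mol in the difference, within the 0.5 kcal/mol that covers eight pairs in ten; and a ranking is possible in the conductor-like model of toluene (the 2-methoxyphenyl member lower) but not in the gas phase.

How often such an estimate holds was counted on some computed cases of the class; for further cases it may hold less often.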